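For `N[O:6][C:8](N)=O.C[CH:4]=[CH2:7]>>C[CH:4]([O:6]N)[CH2:7][C:8](N)=O`, how far does the barrier depend on the kind of calculation, and what do I allow for on a next step of the same sort?

Start with the bonds that have to be made and broken: C7-C8 and C4-O6 form, C8-O6 breaks, and C4-C7 drops to a single bond. A carbon-carbon bond forms, a carbon-oxygen bond forms, a carbon-oxygen bond breaks and a carbon-carbon double bond becomes a single bond: this pattern the step shares with the other members of its class, steps that start from two molecules, all from a public data set, all recomputed alike. For the class it counts which bonds change and which of them share an atom, nothing else in the molecules; no member has more than 10 non-hydrogen atoms.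

Now take the two molecules in turn, reading them as drawn. One is a short open chain: an amino group sits on O6, O6 sits on the carbonyl carbon C8, and C8 carries a second amino group. C8 thus bears three heteroatoms: O6, the carbonyl oxygen and the nitrogen of that second amino group. The other molecule is propene. C4 bears a methyl group and one hydrogen, and C7 is the methylene end of the double bond. At the saddle point the reacting atoms C4, O6, C8 and C7 form a ring of four atoms. In the product, C4 bears O6 with its amino group, beside the methyl group and the hydrogen. C7 is now a methylene carbon between C4 and C8, and C8 has become the carbon of a primary amide group.

Electronic energies in the gas phase, barriers from the separated molecules; both levels on geometries from B3LYP-D3(BJ)/def2-SVP. From B3LYP-D3(BJ)/def2-SVP to ωB97M-V/def2-TZVP this step's barrier goes from 51.7 kcal/mol to 57.2 kcal/mol: by +5.5 kcal/mol. Its class, 179 steps computed alike, has a median of +5.3 kcal/mol for that change, with eight of ten from +2.7 kcal/mol to +9.2 kcal/mol: this step lies inside that span. For a next step of this class computed alike, add the class's median to its barrier at B3LYP-D3(BJ)/def2-SVP and allow 3.9 kcal/mol either way for the barrier at ωB97M-V/def2-TZVP: eight of ten or more of the counted steps lay inside. With nothing added this step's barriers at B3LYP-D3(BJ)/def2-SVP and at ωB97M-V/def2-TZVP lie 5.5 kcal/mol apart; the class's median added gives a sum of 57.0 kcal/mol, 0.2 kcal/mol away: within the allowance. This step is one of the 179 steps counted.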